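`CC[C:3]#[N+:2][N-:8]C.CCO[C:6](C)=[CH2:7]`

How much does the barrier of this step depend on the level of theory?

The bonds to make are C3-C6 and N8-C7, in this reaction: `CC[C:3]#[N+:2][N-:8]C.CCO[C:6](C)=[CH2:7]>>CCO[C@:6]1(C)[C:3](CC)=[N:2][N:8](C)[CH2:7]1`. Look at the left side, atom by atom. C3 carries an ethyl group and is triple-bonded to N2. N2 has the positive formal charge, and N8, which bears a methyl group, has the negative one. In the other molecule, C6 bears an ethoxy group and a methyl group, and C7 is the methylene end. C6-C7 drops to a single bond. C3-N2, drawn triple on the left, is drawn double on the right. As drawn, from left to right, this step is a 1,3-dipolar cycloaddition of a nitrile imine to an alkene. At the saddle point the reacting atoms C3, N2, N8, C7 and C6 form a ring of five atoms.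

That saddle point and the minima on both sides were optimised at B3LYP-D3(BJ)/def2-SVP, the geometries' own level. Every other level here is a single point on those geometries. Two questions are open. How high is the barrier at each level, and what reaction energy stands beside it? And how far does each barrier lie from the one at the geometries' own level?

We begin at home. What follows is electronic energy at B3LYP-D3(BJ)/def2-SVP in the gas phase, with each barrier counted from the separated molecules, wherever nothing else is named. For this step the calculation gives a barrier of 6.7 kcal/mol at B3LYP-D3(BJ)/def2-SVP in the gas phase, in electronic energy, above the separated molecules. Beside it stands a reaction energy of -58.8 kcal/mol at B3LYP-D3(BJ)/def2-SVP in the gas phase, in electronic energy, between the separate, relaxed molecules of the two sides.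

Now keep the basis set and take another functional. The saddle point then comes out with a barrier of 6.7 kcal/mol at PBE0-D3(BJ)/def2-SVP//B3LYP-D3(BJ)/def2-SVP in the gas phase, in electronic energy, above the separated molecules. For the whole step this level has a reaction energy of -67.2 kcal/mol at PBE0-D3(BJ)/def2-SVP//B3LYP-D3(BJ)/def2-SVP in the gas phase, in electronic energy, between the separate, relaxed molecules of the two sides. Set against the starting level, from B3LYP-D3(BJ)/def2-SVP to PBE0-D3(BJ)/def2-SVP//B3LYP-D3(BJ)/def2-SVP the barrier, counted from the separated molecules, moves by 0.0 kcal/mol: the two values count as about the same; both barriers are in electronic energy in the gas phase.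

The same basis set serves once again, with a third functional. Here the saddle point has a barrier of 9.6 kcal/mol at ωB97X-D/def2-SVP//B3LYP-D3(BJ)/def2-SVP in the gas phase, in electronic energy, above the separated molecules. The two sides of the reaction are separated by a reaction energy of -67.9 kcal/mol at ωB97X-D/def2-SVP//B3LYP-D3(BJ)/def2-SVP in the gas phase, in electronic energy, between the separate, relaxed molecules of the two sides. With B3LYP-D3(BJ)/def2-SVP as the reference, ωB97X-D/def2-SVP//B3LYP-D3(BJ)/def2-SVP gives a barrier, counted from the separated molecules, that is 2.9 kcal/mol higher, in electronic energy in the gas phase.

Next, hold that functional and exchange the basis set. What is the barrier now? The answer is a barrier of 13.6 kcal/mol at ωB97X-D/def2-TZVP//B3LYP-D3(BJ)/def2-SVP in the gas phase, in electronic energy, above the separated molecules. The reaction comes with a reaction energy of -60.7 kcal/mol at ωB97X-D/def2-TZVP//B3LYP-D3(BJ)/def2-SVP in the gas phase, in electronic energy, between the separate, relaxed molecules of the two sides. With B3LYP-D3(BJ)/def2-SVP as the reference, ωB97X-D/def2-TZVP//B3LYP-D3(BJ)/def2-SVP gives a barrier, counted from the separated molecules, that is 6.9 kcal/mol higher, in electronic energy in the gas phase.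

One level remains, with a functional and a basis set of its own. The saddle point there has a barrier of 10.4 kcal/mol at M06-2X/6-311+G(d,p)//B3LYP-D3(BJ)/def2-SVP in the gas phase, in electronic energy, above the separated molecules. Its partner figure for the whole step is a reaction energy of -63.7 kcal/mol at M06-2X/6-311+G(d,p)//B3LYP-D3(BJ)/def2-SVP in the gas phase, in electronic energy, between the separate, relaxed molecules of the two sides. With B3LYP-D3(BJ)/def2-SVP as the reference, M06-2X/6-311+G(d,p)//B3LYP-D3(BJ)/def2-SVP gives a barrier, counted from the separated molecules, that is 3.7 kcal/mol higher, in electronic energy in the gas phase.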